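The drawn reaction is `c1cc(ccc1-[c:11]1[n:7][n:1][c:2]([n:5][n:8]1)C)C(Nc1nc(cs1)COC(=O)c1ccccc1)=O.[CH:10](OC)=[CH2:4]>>O([C@@H:10]1[C@@:2]2([N:5]=[N:8][C@:11]([CH2:4]1)([N:7]=[N:1]2)c1ccc(C(=O)Nc2scc(COC(=O)c3ccccc3)n2)cc1)C)C`. The substrate holds a six-membered ring of four nitrogen and two carbon atoms. In that ring C2 bears a methyl group. C11 bears a benzene ring, and para to that bond stands an amide carbonyl. The amide nitrogen links on to a five-membered ring of sulfur, nitrogen and carbon, which carries an ester group. In the methyl vinyl ether C10 bears the methoxy group and C4 is the terminal methylene carbon. On the product side C11-C4 and C2-C10 form as new bonds. C4-C10 becomes single, N1-N7 and N8-N5 rise to double bonds, and C2-N1, C2-N5, N7-C11 and C11-N8 drop to single bonds. C2 and C11 are then bridgeheads of a bicycle, spanned by N1-N7, by N8-N5 and by C4-C10. This is a cycloaddition of an alkene to a tetrazine, as far as the bicycle that still holds nitrogen.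

The forecaster had the structures, the bonds that change, the method and the questions, but no number. The forecaster reasoned that the methoxy group would push electron density onto C4. It expected C4 to be the nucleophilic end of the alkene and to bond readily. The forecaster thought the para amide carbonyl could help stabilise negative charge developing in the tetrazine ring at the C11 side. The methyl group on C2 was thought to be slightly donating. The forecaster reasoned that C10 would develop partial cationic character and close onto C2 late. The forecaster concluded that the transition state should be clearly asynchronous, with C11-C4 well advanced and C2-C10 much longer. It guessed a length for each of these two bonds from that picture. The forecaster judged simple enol ethers to be only moderately reactive toward a tetrazine with one aryl and one alkyl substituent. It reasoned that the methyl group would reduce the electrophilicity of the ring somewhat. It argued that forming the new sigma bonds would offset what the ring gives up. It guessed a figure for the electronic barrier from these points.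

Both energies and geometries were computed with a neural network potential, OrbMol v2. The potential was trained to match ωB97M-V with def2-TZVPD. A small network taught on like steps at the potential's target DFT level corrected geometries and energies alike. The measure is gas-phase electronic energy, from the complex of the two partners. The charges and the Wiberg bond orders are those of GFN2-xTB.

The calculated step has a 21.5 kcal/mol barrier. The blind forecast of 15.0 kcal/mol for the barrier lies 6.5 kcal/mol under the calculated value. Across the whole step the calculation arrives at an energy change of -10.4 kcal/mol, from the first minimum to the last. One conformer and arrangement of the partners was followed, and a lower one may exist.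

The saddle point itself comes next, with the bonds around the ring. The new carbon-carbon contacts show C11-C4 with a bond order of 0.41 at the saddle point and C2-C10 with a bond order of 0.26. The alkene unit has C4-C10 with a bond order of 1.43. On the C11 side the ring bonds stand with N7-C11 with a bond order of 1.17 and C11-N8 with a bond order of 1.19. On the C2 side the ring bonds stand with C2-N1 with a bond order of 1.24 and C2-N5 with a bond order of 1.24. The nitrogen-nitrogen bonds carry N1-N7 with a bond order of 1.56 and N8-N5 with a bond order of 1.54. Between the two reactants, the substrate has taken up electron density at the saddle point, and the methyl vinyl ether has given up electron density at the transition state.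

Distances remain. For scale, the optimised product has C11-C4 of length 1.55 Å at the product end and C2-C10 at 1.56 Å at the path's product end. The calculated saddle point has C11-C4 at 2.00 Å at the saddle. The forecast of 2.08 Å for C11-C4 is 0.08 Å longer than the calculated value. On the methoxy-bearing side the same geometry has C2-C10 of length 2.20 Å in the transition structure. The guess of 2.50 Å for C2-C10 is 0.30 Å longer than the calculated value.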